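Notes to self on the cycloaddition of a branched diene with a nitroalkene, forecast against calculation.

What the forecaster could see: the two drawn reactants, the drawn product, which bonds change, and the level and medium that were asked for. What it could not see: any energy, any length, any bond order. The reaction as drawn is `CC[C:8]([CH:2]=[CH2:6])=[CH2:4].C/[CH:9]=[CH:5]/[N+](=O)[O-]>>CC[C:8]1=[CH:2][CH2:6][C@H:9](C)[C@@H:5]([N+](=O)[O-])[CH2:4]1`. To fix names, partner A is `[CH2:6]=[CH:2][C:8](=[CH2:4])CC`, which bears C2, C4, C6 and C8, and partner B is `C/[CH:9]=[CH:5]/[N+](=O)[O-]`, which bears C5 and C9. Reading the drawing only: C6-C9 forms and C4-C5 forms, and a cyclohexene ring results. C6-C2 drops to a single bond, C8-C4 drops to a single bond, C9-C5 drops to a single bond, and C2-C8 rises to a double bond. The ethyl group stands on C8, the methyl group on C9 and the nitro group on C5. The reacting atoms form a ring of six atoms at the saddle point, and the approach is exo.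

Now the reasoning from structures alone. The forecaster reasoned that the ethyl group on C8 pushes electron density toward C4, so that C4 should be the most nucleophilic end of the diene. It reasoned that C4 meets the carbon bearing the nitro group, and that this contact could shorten further at the transition state. The forecaster thought that the methyl group on C9 would delay the bond from C9 to C6. One would therefore expect a lopsided saddle point, with C4-C5 expected to be the shorter contact and C6-C9 the longer one. For the barrier, the forecaster argued that a nitroalkene should be a good partner for an alkyl-bearing diene, but that the exo approach and the methyl group should cost something. The forecaster concluded that the barrier should come out middling. The forecaster judged that both new bonds would still be long at the saddle point and that the diene would be only partly reorganised, and it guessed an early transition state.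

On to the geometry that the optimisation delivers. As for the course of the reaction, the path runs in one stage. The saddle point has a C6-C9 distance of 2.14 Å at the transition state. For this contact, the forecast of 2.55 Å for C6-C9 came out 0.41 Å too long. The other new bond shows a C4-C5 distance of 2.39 Å. The forecast of 2.15 Å for C4-C5 came out 0.24 Å too short. Side by side, C6-C9 at the transition state, 2.14 Å, is shorter than C4-C5, 2.39 Å. For reference, the finished ring has a C6-C9 distance of 1.54 Å at the product end of the path and a C4-C5 distance of 1.52 Å.

Next question: how much bonding is there at these distances? A convention before any such number: the bond orders are of Wiberg's kind, in the IAO basis and the charges are IAO charges, at B3LYP-D3(BJ)/def2-SVP. In the optimised structure C6-C9 has made 40% of its change in bond order at the transition state, and C4-C5 has made 28% of its change in bond order. The old double bonds of partner A stand at a C6-C2 bond order of 1.49 and a C8-C4 bond order of 1.54. The bond between them shows a C2-C8 bond order of 1.32, and partner B keeps a C9-C5 bond order of 1.43. As a single figure for evenness the analysis returns a synchronicity of 0.81 at the transition state. Over the pair of new bonds, on average the two forming bonds stand at 34% of their change in bond order at the transition state. Concerning where the saddle point lies along the path: the blind forecast that the transition state would be early holds: the transition state is early.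

Which way does charge move? Among the frontier orbitals, the gap from the HOMO of partner A to the LUMO of partner B at B3LYP-D3(BJ)/def2-SVP, 3.9 eV, is smaller than the gap from the HOMO of partner B to the LUMO of partner A at B3LYP-D3(BJ)/def2-SVP, 7.2 eV. At the saddle point partner A has given up 0.12 e of charge at the transition state.

Finally the energies. Convention for these notes: what follows is electronic energy at B3LYP-D3(BJ)/def2-TZVP on geometries from B3LYP-D3(BJ)/def2-SVP in the gas phase wherever nothing else is named, with each barrier counted from the separated molecules. The overall change from reactants to product is a reaction energy of -41.2 kcal/mol in electronic energy between the separate, relaxed molecules of the two sides at B3LYP-D3(BJ)/def2-TZVP//B3LYP-D3(BJ)/def2-SVP in the gas phase. A split of the barrier into parts is available on the small basis: the 18.1 kcal/mol of electronic energy to distort partner A, the 12.2 kcal/mol of electronic energy to distort partner B and the electronic interaction energy of -19.6 kcal/mol between them add up to the barrier of 10.7 kcal/mol in electronic energy above the separated molecules at B3LYP-D3(BJ)/def2-SVP in the gas phase. Between the two partners, the electronic distortion energy of partner B at B3LYP-D3(BJ)/def2-SVP in the gas phase, 12.2 kcal/mol, is smaller than that of partner A, 18.1 kcal/mol. For the medium, going from the gas phase to a conductor-like polarizable continuum model of toluene at B3LYP-D3(BJ)/def2-SVP, in electronic energy, moves the barrier, counted from the separated molecules, by 0.4 kcal/mol, which counts as about the same. Likewise, going from the gas phase to a conductor-like polarizable continuum model of acetonitrile at B3LYP-D3(BJ)/def2-SVP, in electronic energy, moves the barrier, counted from the separated molecules, by 0.6 kcal/mol, which counts as about the same. Other functionals on the same geometries give a barrier of 12.2 kcal/mol in electronic energy above the separated molecules at PBE0-D3(BJ)/def2-TZVP//B3LYP-D3(BJ)/def2-SVP in the gas phase and a barrier of 17.8 kcal/mol in electronic energy above the separated molecules at ωB97M-V/def2-TZVP//B3LYP-D3(BJ)/def2-SVP in the gas phase. The number to keep is a barrier of 14.6 kcal/mol in electronic energy above the separated molecules at B3LYP-D3(BJ)/def2-TZVP//B3LYP-D3(BJ)/def2-SVP in the gas phase. Against that value, the blind forecast of 17.0 kcal/mol for the barrier in electronic energy above the separated molecules at B3LYP-D3(BJ)/def2-TZVP//B3LYP-D3(BJ)/def2-SVP in the gas phase came out 2.4 kcal/mol too high. With the geometries unchanged, a better level, ωB97M-V/def2-TZVP, gives this step a reaction energy of -50.1 kcal/mol.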